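`CC(C)(C)[C:1](=[O:2])[SiH3:9]>>CC(C)(C)[C:1][O:2][SiH3:9]`

`c1coc([C:1](=[O:2])[SiH3:9])n1>>c1coc([C:1][O:2][SiH3:9])n1`

The pair shown is made of two reactions of a single class: from left to right as drawn, a 1,2-shift of silicon from carbon to oxygen in an acylsilane each time.

One group changes between the two structures: the tert-butyl member has a tert-butyl group, attached through its quaternary carbon, and the oxazol-2-yl member has a five-membered oxazole ring in that spot, attached through the ring carbon between the ring oxygen and the ring nitrogen. Left-hand side, both members: an acylsilane, with C1 double-bonded to O2 and singly bonded to Si9, and three hydrogens on the silicon. Right-hand side, both members: O2 stands between C1 and Si9, and C1 has two neighbours, O2 and the changed group. Bond bookkeeping, once for both: Si9-O2 forms, Si9-C1 breaks, and C1-O2 drops to a single bond. The changed group sits right on C1 on both sides, and C1 is one of the atoms whose bonds change.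

Two reaction energies within 1.0 kcal/mol of each other are too close to call; otherwise the more negative one is named as the lower; either member's reaction energy is a difference between the reactant and the product, each at its lowest located minimum: right-hand side less left-hand side; the four reaction energies are computed at B3LYP-D3(BJ)/def2-SVP for the gas phase; the structures of reactants and products were optimised once, at B3LYP-D3(BJ)/def2-SVP, and their harmonic frequencies come from that level too; the zero-point-corrected energy of a molecule is its electronic energy together with what its harmonic vibrations hold at absolute zero.

The tert-butyl member has a reaction energy of 35.9 kcal/mol in electronic energy, the oxazol-2-yl member one of 34.6 kcal/mol; the oxazol-2-yl member's reaction energy is the lower of the two, by 1.3 kcal/mol.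

For the reaction energy in the zero-point-corrected energy the calculation returns 35.5 kcal/mol for the tert-butyl member and 34.2 kcal/mol for the oxazol-2-yl member: a difference of 1.3 kcal/mol, and the oxazol-2-yl member lies lower.

Subtracting the tert-butyl member's reaction energy from the oxazol-2-yl member's gives the energy of a formal exchange: the oxazol-2-yl member's reaction forwards, the tert-butyl member's backwards.

Between electronic energy and the zero-point-corrected energy the shifts in reaction energy are -0.4 kcal/mol for the tert-butyl member, -0.4 kcal/mol for the oxazol-2-yl member: the difference stays at -1.3 kcal/mol, the same to the tenth.

Within the class (98 counted pairs from 80 reactions), by size, reaction energies shift by 0.7 kcal/mol in the median and differences change by 0.1 kcal/mol; eight in ten differences change by no more than 0.2 kcal/mol; 47 pairs can be ranked in electronic energy, and in the zero-point-corrected energy the ranking is unchanged in 44, reversed in none and lost, as too close, in 3; this pair was itself counted.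

In the case of one more pair from this class, the difference in electronic energy serves as the estimate in the zero-point-corrected energy, to within 0.2 kcal/mol eight times out of ten; of the 47 ranked pairs the ranking survives in 44; for a single reaction energy the median shift is 0.7 kcal/mol, two times the difference's 0.1 kcal/mol or more; the accuracy of the harmonic treatment is not what these counts test.

The rule holds exactly here: the difference is the same to the tenth at both settings; in electronic energy as in the zero-point-corrected energy, the lower reaction energy belongs to the oxazol-2-yl member.

How often such an estimate holds was counted on some computed cases of the class; for further cases it may hold less often.

B3LYP-D3(BJ)/def2-SVP puts the electronic reaction energies too high: on the same geometries ωB97M-V/def2-TZVP gives +28.9 kcal/mol for the tert-butyl member and +28.7 kcal/mol for the oxazol-2-yl member. By those values the two reaction energies are too close to rank. With zero-point energy, by the same corrections as above, they become +28.5 kcal/mol for the tert-butyl member and +28.3 kcal/mol for the oxazol-2-yl member, so there the two reaction energies are too close to rank.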